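Student: When this chain closes into a small ring, how do I follow the closure along the path, and how high does the energy go?

A good place to begin is the drawing itself, `CC=[C:9]=[N:1][N:2]=C(C)C>>C/C=[C:9]1[N:1]=[N+:2]\1[C-](C)C`. In the open reactant `CC=[C:9]=[N:1][N:2]=C(C)C`, C9 is the middle carbon of a cumulated unit. On one side it is doubly bonded to a carbon that carries a methyl group and a hydrogen, and on the other side it is doubly bonded to N1. N1 is singly bonded to N2, and N2 is doubly bonded to a carbon that carries two methyl groups. So the reacting atoms stand in a row, C9, N1, N2, and the two ends of that row are not bonded to each other.

Now read the product, `C/C=[C:9]1[N:1]=[N+:2]\1[C-](C)C`. C9, N1 and N2 make up a ring of three atoms as drawn. The ethylidene group still hangs on C9 through a double bond outside the ring. N2 is drawn with a positive formal charge, and the carbon with the two methyl groups, still attached to N2, is drawn with a negative one. The bond that closes the ring is N2-C9, which forms. The double bond between C9 and N1 in the reactant is drawn single in the product, so N1-C9 drops to a single bond. As drawn, N1-N2 rises to a double bond, and the bond from N2 to the carbon with the two methyl groups drops to a single bond.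

That leaves several questions open. How long is N2-C9 at the top of the path, and what bond order does it have there? Where in the course of the bond changes does the top lie? How high is it? And where do the atoms stand near the product end?

Two conventions are needed for the answers. For the bonding, charges are IAO charges and bond orders are Wiberg bond orders in the IAO basis. For the energies, the level is B3LYP-D3(BJ)/def2-SVP in the gas phase and the energies are given in electronic energy, unless something else is named; a barrier is counted from the minimum at the reactant end of the path.

Walk along the path from the open chain and keep your eye on the gap between N2 and C9. In the calculation, 45% into the stretch of the path in which the bonds change, the electronic energy at B3LYP-D3(BJ)/def2-SVP in the gas phase stands at 43.7 kcal/mol above the minimum at the reactant end of the path; N2-C9 is 1.65 Å long (bond order 0.56). As for the position of the saddle point, the transition state lies at 45% of the stretch of the path in which the bonds change, and judged by how far the bond changes have come, the transition state is central. You may also ask whether the changes come in separate phases; along the path the bonds change in one stage.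

The height of the climb comes out as a 43.7 kcal/mol barrier in electronic energy above the minimum at the reactant end of the path at B3LYP-D3(BJ)/def2-SVP in the gas phase. A second energy evaluation on the same geometries yields a 43.9 kcal/mol barrier in electronic energy above the minimum at the reactant end of the path at ωB97M-V/def2-TZVP//B3LYP-D3(BJ)/def2-SVP in the gas phase.

Now look at the same pair of atoms once again, close to the ring end of the path, and read off both the distance and the energy. There, 93% into the stretch of the path in which the bonds change, the electronic energy at B3LYP-D3(BJ)/def2-SVP in the gas phase stands at 36.2 kcal/mol above the minimum at the reactant end of the path; N2-C9 is 1.44 Å long (bond order 0.89).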